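`[N-:2]=[N+:3]=[O:1].CO[C:9](C)=[CH2:6]`

Two new bonds have to be made, O1-C9 and N2-C6, and the structures say which atoms carry them. Written out, the reaction is `[N-:2]=[N+:3]=[O:1].CO[C:9](C)=[CH2:6]>>CO[C@@:9]1(C)[O:1][N:3]=[N:2][CH2:6]1`. The step drawn here, read from left to right, is a 1,3-dipolar cycloaddition of nitrous oxide to an alkene. On the left, nitrous oxide is a chain of three atoms, N2, N3 and O1, with N3 in the middle carrying the formal positive charge and N2 at the end carrying the formal negative one. The alkene carries two groups on C9, a methoxy group and a methyl group, while C6 is a plain methylene end. On the right, a five-membered ring runs from C9 through O1, N3, N2 and C6 and back to C9. C9 keeps its methoxy and methyl groups and is a stereocentre as drawn. The ring holds no formal charges. In the drawing, C9-C6 drops to a single bond, and O1-N3 drops to a single bond. N3 and N2 are joined by a double bond in the ring.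

What the drawing leaves open is the course of the step along its path, and the calculation speaks to that. The setting, unless another is named: electronic energy, B3LYP-D3(BJ)/def2-SVP, the gas phase, with a barrier measured from the complex of the two partners. By bond order is meant the Wiberg bond order in the IAO basis, by charge the IAO charge. The pairs of atoms to watch are O1 with C9 and N2 with C6. In the calculation, the point at 23% of the stretch of the path in which the bonds change has an electronic energy at B3LYP-D3(BJ)/def2-SVP in the gas phase of 23.9 kcal/mol above the complex of the two partners, with 2.38 Å for O1-C9 (bond order 0.13), 2.15 Å for N2-C6 (0.27).

Where on the path does the transition state lie? The transition state lies at 38% of the stretch of the path in which the bonds change. How high does it stand? The step has a barrier of 26.2 kcal/mol in electronic energy above the complex of the two partners at B3LYP-D3(BJ)/def2-SVP in the gas phase. Beside it stands a barrier of 31.3 kcal/mol in electronic energy above the complex of the two partners at ωB97M-V/def2-TZVP//B3LYP-D3(BJ)/def2-SVP in the gas phase.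

Which of the two new bonds has come further at the transition state? At the transition state, O1-C9 is less advanced than N2-C6. And how far have the two come on the scale of bond order? The two forming bonds have made 36% of their change in bond order at the transition state, on average: by that measure (under 40% early, over 60% late) it is early; where it lies on the way, in per cent of the stretch, is another measure. Do the two new bonds change together or one after the other? Along the path N2-C6 changes before O1-C9. At what point of the stretch does each reach the midpoint of its change? N2-C6 has made half of its change by 39% of the stretch of the path in which the bonds change, and O1-C9 has made half of its change by 65% of that stretch. The path runs in one stage.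

The atoms to look at once more are O1, C9, N2 and C6. Next on the path, the point at 98% of the stretch of the path in which the bonds change has an electronic energy at B3LYP-D3(BJ)/def2-SVP in the gas phase of 0.4 kcal/mol below the complex of the two partners, with 1.57 Å for O1-C9 (bond order 0.79), 1.48 Å for N2-C6 (0.99). At 98% of that stretch the path is not yet at its end: the energy there lies 4.2 kcal/mol above the minimum at the product end of the path. The calculation gives a reaction energy that comes to -4.6 kcal/mol in electronic energy between the minima at the two ends of the path at B3LYP-D3(BJ)/def2-SVP in the gas phase.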